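`COC(=O)[C:6]1=[C:7](C2CC2)[N:5](C)[C:1](=[O:4])[C:3]1=[O:8]>>COC(=O)[C:6](/[C:7](C1CC1)=[N:5]/C)=[C:3]=[O:8].[C-:1]#[O+:4]`

`COC(=O)[C:6]1=[C:7](c2ccccc2F)[N:5](C)[C:1](=[O:4])[C:3]1=[O:8]>>COC(=O)[C:6](/[C:7](c1ccccc1F)=[N:5]/C)=[C:3]=[O:8].[C-:1]#[O+:4]`

The two reactions drawn here belong to one class: read from left to right, each is a loss of carbon monoxide from a pyrrole-2,3-dione to an imidoylketene.

The two structures differ at one place: the group on C7 is a cyclopropyl ring in the cyclopropyl member and a 2-fluorophenyl ring in the 2-fluorophenyl member. Every other atom is common to both. Each reactant is built on a five-membered ring of one nitrogen and four carbons. In that ring, N5 carries a methyl group and is bonded to C1 and C7. C1 is a carbonyl carbon bearing O4, and its neighbour C3 is a second carbonyl carbon bearing O8. C6, which is bonded to C3, carries a methyl ester group and is joined to C7 by the ring's carbon-carbon double bond.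

In both members two bonds break, N5-C1 and C1-C3, and no bond between two new partners forms. C1 departs with O4, and C1-O4 rises to a triple bond. In what remains, N5-C7 rises to a double bond, C6-C7 drops to a single bond and C3-C6 rises to a double bond.

The changed group thus stands outside the two breaking bonds, on an atom next to N5, and that atom, C7, is an end of both N5-C7 and C6-C7. The products are carbon monoxide and an open-chain imidoylketene, in which C3 and O8 make up the ketene end on C6 and the changed group stays on C7.

Each structure is the one optimised in the gas phase, and the solvent model is laid on it by a single point; the two barriers have one kind of zero: the reactant at its lowest located minimum; the numbers compared are electronic energies at B3LYP-D3(BJ)/def2-SVP; gaps of 1.0 kcal/mol or less are left uncalled.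

The barriers in the gas phase are 46.7 kcal/mol for the cyclopropyl member and 45.4 kcal/mol for the 2-fluorophenyl member: the two lie 1.3 kcal/mol apart, and the 2-fluorophenyl member has the lower barrier.

In a conductor-like polarizable continuum model of acetonitrile the calculation gives 53.0 kcal/mol for the cyclopropyl member and 51.5 kcal/mol for the 2-fluorophenyl member; the 2-fluorophenyl member's is the lower by 1.5 kcal/mol.

The barriers move by +6.3 kcal/mol for the cyclopropyl member and by +6.1 kcal/mol for the 2-fluorophenyl member between the gas phase and the conductor-like model of acetonitrile; with its sign, as the 2-fluorophenyl member's barrier less the cyclopropyl member's, the gap reads -1.3 kcal/mol and then -1.5 kcal/mol: a move of 0.2 kcal/mol.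

Across 202 counted pairs of 139 reactions in this class, barriers move by 5.0 kcal/mol in the median, gaps by 0.7 kcal/mol, each taken without its sign; in eight of ten pairs the gap moves by 1.6 kcal/mol at most; among the 139 pairs with a called gap in the gas phase the order is the same in the conductor-like model of acetonitrile for 125, the other way round for none and too close to call for 14; this pair is one of those counted.

Turning to a further pair of the class, the estimate of the gap in the conductor-like model of acetonitrile is the gap in the gas phase, to within 1.6 kcal/mol in eight cases of ten; against a gap's 0.7 kcal/mol, a barrier's own median move is 5.0 kcal/mol: twice as much or more; these numbers are on the change of medium alone, not on how true the continuum model is.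

For this pair the gap's move is 0.2 kcal/mol: within the 1.6 kcal/mol of eight in ten; the pair's order holds: the 2-fluorophenyl member has the lower barrier in the gas phase and in the conductor-like model of acetonitrile.

How often such an estimate holds was counted on some computed cases of the class; for further cases it may hold less often.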